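`C/[N:3]=[CH:2]/[N-:4][N+:5]#[C:8]c1cccnc1`

How far apart can five barriers lie when the only thing that differs is the group on C8?

Before any height can mean something, the reaction has to be drawn. Take the 3-pyridyl member: `C/[N:3]=[CH:2]/[N-:4][N+:5]#[C:8]c1cccnc1>>C[n:3]1[cH:2][n:4][n:5][c:8]1-c1cccnc1`. The reactant is an open chain. N3 carries a methyl group and is double-bonded to C2; C2 is bonded to N4, which bears a formal negative charge; N4 is bonded to N5, which bears a formal positive charge; and N5 is triple-bonded to C8. N3 and C8 stand at the two ends of this chain, and the drawn product joins them. C8-N3 is the one bond that forms, and no bond is drawn as breaking. In the reactant, C2-N3 is drawn double, N4-C2 single and C8-N5 triple; in the product all three are ring bonds. The product as drawn holds a five-membered ring of three nitrogens and two carbons. All five members share this chain and this ring closure.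

What, then, differs? In every member the varied group is bonded directly to C8, the atom that takes the new bond, at the opposite end of the chain from the methyl group on N3. Four members attach it through a ring carbon, and one does not. In the 3-pyridyl member the ring has six atoms, and one carbon stands between its nitrogen and the attachment carbon. The 2-furyl member, `C/N=C/[N-][N+]#Cc1ccco1`, has a ring of five atoms, with its oxygen right beside the attachment carbon. The 4-methoxyphenyl member, `C/N=C/[N-][N+]#Cc1ccc(OC)cc1`, has a ring of six carbons, with the methoxy group opposite the attachment carbon. The pentafluorophenyl member, `C/N=C/[N-][N+]#Cc1c(F)c(F)c(F)c(F)c1F`, also has a ring of six carbons, with a fluorine on each of the other five. The trifluoromethyl member, `C/N=C/[N-][N+]#CC(F)(F)F`, stands apart as drawn: its attachment carbon belongs to no ring and carries three fluorines.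

Now the heights, and a sceptic asks first what an energy here stands for. Throughout, energies are given in electronic energy at ωB97M-V/def2-TZVP//B3LYP-D3(BJ)/def2-SVP in the gas phase, unless something else is named, and a barrier is counted from the minimum at the reactant end of the path. For the member drawn in full, the calculation arrives at a barrier for the 3-pyridyl member of 4.8 kcal/mol in electronic energy above the minimum at the reactant end of the path at ωB97M-V/def2-TZVP//B3LYP-D3(BJ)/def2-SVP in the gas phase. What do the others show beside it? Taking two of the ring-bearing members, the barrier in electronic energy above the minimum at the reactant end of the path at ωB97M-V/def2-TZVP//B3LYP-D3(BJ)/def2-SVP in the gas phase for the 2-furyl member, 3.8 kcal/mol, is lower than that for the 4-methoxyphenyl member, 5.0 kcal/mol. Taking the two members that carry fluorine, the barrier in electronic energy above the minimum at the reactant end of the path at ωB97M-V/def2-TZVP//B3LYP-D3(BJ)/def2-SVP in the gas phase for the trifluoromethyl member, 5.0 kcal/mol, and that for the pentafluorophenyl member, 4.8 kcal/mol, are about the same. That leaves the question from the start, and the answer across all five members is a range of 1.2 kcal/mol between the lowest and the highest value of the barrier in electronic energy above the minimum at the reactant end of the path at ωB97M-V/def2-TZVP//B3LYP-D3(BJ)/def2-SVP in the gas phase in the series.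

A barrier alone leaves open what else changes from one member to the next, and each candidate has to be examined separately. What about the energy released on closing the ring? In rising order of the reaction energy in electronic energy between the minima at the two ends of the path at ωB97M-V/def2-TZVP//B3LYP-D3(BJ)/def2-SVP in the gas phase: the trifluoromethyl member, -69.3 kcal/mol; the pentafluorophenyl member, -64.3 kcal/mol, and the 2-furyl member, -63.5 kcal/mol, about the same; the 3-pyridyl member, -60.7 kcal/mol, and the 4-methoxyphenyl member, -60.0 kcal/mol, about the same.

The second candidate concerns the transition state itself, and it needs a definition: by bond order is meant the Wiberg bond order in the IAO basis, at B3LYP-D3(BJ)/def2-SVP. How far has the new bond come at that point in each member? C8-N3 has covered 10% of the way to its product bond order at the transition state of the 2-furyl member, and C8-N3 has covered 11% of the way to its product bond order at the transition state of the pentafluorophenyl member. For the remaining three, C8-N3 has covered 12% of the way to its product bond order at the transition state of the 3-pyridyl member, C8-N3 has covered 12% of the way to its product bond order at the transition state of the 4-methoxyphenyl member, and C8-N3 has covered 12% of the way to its product bond order at the transition state of the trifluoromethyl member. Does one description of the position of the transition state cover every member? The transition state is early in all five members.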